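`O=[C:4]=[CH:8]Br.COC(OC)[CH:1]=[O:3]>>COC(OC)[C@H:1]1[C@H:8](Br)[C:4](=O)[O:3]1`

`O=[C:4]=[CH:8]Br.Fc1cc(F)cc([CH:1]=[O:3])c1>>O=[C:4]1[C@@H:8](Br)[C@H:1](c2cc(F)cc(F)c2)[O:3]1`

As drawn, from left to right, either reaction is a [2+2] cycloaddition of a ketene with a carbonyl compound to a beta-lactone.

Between the dimethoxymethyl member and the 3,5-difluorophenyl member one thing changes: the group on C1 of the aldehyde. In the dimethoxymethyl member that group is a saturated carbon carrying one hydrogen and two methoxy groups; in the 3,5-difluorophenyl member it is a benzene ring with fluorine on both positions meta to C1. C1 is the carbonyl carbon, double-bonded to O3 and carrying one hydrogen. The partner in both members is bromoketene: C4 is its central carbon, double-bonded to the ketene oxygen and to C8, and C8 carries bromine and one hydrogen. Two bonds form in both members: C8-C1 and C4-O3. Neither member breaks a bond outright: C8-C4 drops to a single bond, and C1-O3 drops to a single bond. The changed group sits directly on C1, an atom that gains a bond. Each product is a four-membered ring of three carbons and one oxygen. In that ring C1 bears the changed group and one hydrogen, C8 bears bromine and one hydrogen, C4 is the lactone carbonyl carbon, and O3 links C4 to C1.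

A gap is called only where it is larger than 1.0 kcal/mol; the two barriers have the same kind of zero: the separated molecules; all barriers here are electronic energies in the gas phase; the energies at both levels rest on the geometries optimised at B3LYP-D3(BJ)/def2-SVP.

The barriers at M06-2X/def2-TZVP are 16.5 kcal/mol for the dimethoxymethyl member and 18.5 kcal/mol for the 3,5-difluorophenyl member, a gap of 2.0 kcal/mol with the dimethoxymethyl member as the lower.

The dimethoxymethyl member's barrier stands at 15.8 kcal/mol and the 3,5-difluorophenyl member's at 18.4 kcal/mol at ωB97M-V/def2-TZVP: the dimethoxymethyl member has the lower barrier, by 2.6 kcal/mol.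

The barriers move by -0.7 kcal/mol for the dimethoxymethyl member and by -0.1 kcal/mol for the 3,5-difluorophenyl member between M06-2X/def2-TZVP and ωB97M-V/def2-TZVP; with its sign, as the 3,5-difluorophenyl member's barrier less the dimethoxymethyl member's, the gap reads +2.0 kcal/mol and then +2.6 kcal/mol: a move of 0.6 kcal/mol.

With 461 pairs of 357 reactions of this class counted, the same change of level moves a barrier by 1.0 kcal/mol in the median and a pair's gap by 0.2 kcal/mol, sizes without sign; eight of ten gaps move by 0.6 kcal/mol or less; 335 of the pairs have a gap that is called at M06-2X/def2-TZVP: at ωB97M-V/def2-TZVP the order is kept in 322 of these, turned round in none and too close to call in 13; this pair is among those counted.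

With a further pair of the class in view, carry the gap over from M06-2X/def2-TZVP to ωB97M-V/def2-TZVP unchanged and allow 0.6 kcal/mol, which covers eight cases of ten; the barriers themselves move at least twice as far: 1.0 kcal/mol in the median against 0.2 kcal/mol; the 0.6 kcal/mol comes from the spread of the gaps' moves and says nothing of the error of either level.

This pair's own move of the gap, 0.6 kcal/mol, lies within the 0.6 kcal/mol that covers eight cases of ten; the pair's order holds: the dimethoxymethyl member has the lower barrier at M06-2X/def2-TZVP and at ωB97M-V/def2-TZVP.

How often such an estimate holds was counted on some computed cases of the class; for further cases it may hold less often.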